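I start with the groups around the reacting atoms in `CC(C)[C:1]([C:10](C)=[O:5])=[C:7]=[O:2].C[C:3]#[C:6]C>>CC(C)[c:1]1[c:10](C)[o:5][c:3](C)[c:6](C)[c:7]1=[O:2]`. C1 carries an isopropyl group. C1 is also bonded to the ketene carbon C7 and to the carbonyl carbon C10. C7 holds the oxygen O2, and C10 holds a methyl group and the oxygen O5. C3 and C6 are the two ends of the triple bond, and each carries a methyl group.

As drawn, from left to right, this step is a [4+2] cycloaddition of an alpha-oxoketene with an alkyne to a 4H-pyran-4-one.

I commit to the bookkeeping. Two bonds form: O5-C3 and C7-C6. C10-C1 gains double-bond character. O5-C10 drops to a single bond. C1-C7 drops to a single bond. The product has a six-membered ring.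

What height of barrier should I look for? From the structures one would expect the ketene carbon C7 to be strongly electrophilic. The cumulated system should give up its cumulene character readily. The forecaster reasoned that the in-plane orbitals of the ketene would keep the barrier down. The forecaster thought that the two methyl groups would raise the nucleophilicity of the alkyne only slightly. Turning the acyl group toward the alkyne should add a small cost.

Now the far end of the step. The forecaster argued that an alkyne pi bond and the cumulated ketene double bond would be traded for two new sigma bonds. The product ring should also gain delocalization through the ring oxygen and the conjugated carbonyl. The forecaster concluded that the step should be among the most exothermic of its kind.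

Time for numbers. Barriers are counted from the complex of the two partners; unless something else is named they are given in electronic energy, in the gas phase, at ωB97M-V/def2-TZVP//B3LYP-D3(BJ)/def2-SVP.

The calculation gives a barrier in electronic energy above the complex of the two partners at ωB97M-V/def2-TZVP//B3LYP-D3(BJ)/def2-SVP in the gas phase that comes to 27.5 kcal/mol. As to the height, the blind forecast of 20.0 kcal/mol for the barrier in electronic energy above the complex of the two partners at ωB97M-V/def2-TZVP//B3LYP-D3(BJ)/def2-SVP in the gas phase came out 7.5 kcal/mol too low.

That is one number for one saddle point, and I go through the others in turn. I take the next kind of energy and get a barrier in electronic energy with zero-point energy above the complex of the two partners at ωB97M-V/def2-TZVP//B3LYP-D3(BJ)/def2-SVP in the gas phase that comes to 27.7 kcal/mol. Enthalpy comes next, with a barrier in enthalpy above the complex of the two partners at ωB97M-V/def2-TZVP//B3LYP-D3(BJ)/def2-SVP in the gas phase that comes to 26.4 kcal/mol. The harmonic treatment then brings a barrier in free energy (harmonic, 1 atm) above the complex of the two partners at ωB97M-V/def2-TZVP//B3LYP-D3(BJ)/def2-SVP in the gas phase that comes to 31.1 kcal/mol. Going from electronic energy to free energy (harmonic, 1 atm) at B3LYP-D3(BJ)/def2-SVP in the gas phase raises the barrier, counted from the complex of the two partners, by 3.6 kcal/mol. A change of standard state gives a barrier in free energy (harmonic, 1 M) above the complex of the two partners at ωB97M-V/def2-TZVP//B3LYP-D3(BJ)/def2-SVP in the gas phase that comes to 31.1 kcal/mol.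

One more treatment remains. The treatment of low modes after Grimme gives each vibration an entropy between that of a harmonic oscillator and that of a free rotor, the softer the vibration the closer to the rotor, while zero-point energy and enthalpy stay harmonic. With it I reach a barrier in free energy (low modes after Grimme, 1 atm) above the complex of the two partners at ωB97M-V/def2-TZVP//B3LYP-D3(BJ)/def2-SVP in the gas phase that comes to 29.6 kcal/mol. Going from electronic energy to free energy (low modes after Grimme, 1 atm) at B3LYP-D3(BJ)/def2-SVP in the gas phase raises the barrier, counted from the complex of the two partners, by 2.1 kcal/mol. The last entry, at the other standard state, is a barrier in free energy (low modes after Grimme, 1 M) above the complex of the two partners at ωB97M-V/def2-TZVP//B3LYP-D3(BJ)/def2-SVP in the gas phase that comes to 29.6 kcal/mol.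

I finish where the step leads, at the pyranone. The calculation shows a -56.8 kcal/mol reaction energy in electronic energy between the minima at the two ends of the path at B3LYP-D3(BJ)/def2-SVP in the gas phase. It also has a -52.1 kcal/mol reaction energy in electronic energy between the minima at the two ends of the path at ωB97M-V/def2-TZVP//B3LYP-D3(BJ)/def2-SVP in the gas phase. The blind forecast of -58.0 kcal/mol for the reaction energy in electronic energy between the minima at the two ends of the path at ωB97M-V/def2-TZVP//B3LYP-D3(BJ)/def2-SVP in the gas phase came out 5.9 kcal/mol too low.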